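`c1ccc([N-:9][N+:5]#[CH:3])cc1.C1CC1[C:2]#[CH:1]>>c1ccc(-[n:9]2[n:5][cH:3][cH:1][c:2]2C2CC2)cc1`

`c1ccc([N-:9][N+:5]#[CH:3])cc1.C[C:2]#[CH:1]>>C[c:2]1[n:9](-c2ccccc2)[n:5][cH:3][cH:1]1`

The two reactions drawn here belong to one class: read from left to right, each is a 1,3-dipolar cycloaddition of a nitrile imine to an alkyne.

The two structures differ in a single place: the cyclopropyl member carries a cyclopropyl group on C2 of the alkyne, and the methyl member carries a methyl group there. The partner of the alkyne is the same in both reactions, a nitrile imine. Its chain runs C3, N5, N9: C3 bears one hydrogen and a triple bond to N5, N5 bears a formal positive charge, and N9 bears a formal negative charge and a phenyl group. The alkyne is terminal, with C1 bearing one hydrogen and joined to C2 by a triple bond. In either reaction two new bonds form, C3-C1 and N9-C2, and no bond breaks as drawn; the triple bonds C3-N5 and C1-C2 stand as ring bonds in the product. The changed group is attached directly to C2, one of the two alkyne carbons that take a new bond. Each product is a pyrazole, its five-membered ring running N9, N5, C3, C1, C2, with the phenyl group on N9 and the cyclopropyl or the methyl group on C2, next to N9.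

Either member's barrier starts from the separated molecules; no structure is optimised anew for the other kind of energy: geometries and harmonic frequencies are those of B3LYP-D3(BJ)/def2-SVP; the barriers are given at B3LYP-D3(BJ)/def2-SVP, in the gas phase, all of them; at 1.0 kcal/mol or less a gap counts as too close to call; zero-point-corrected means that the zero-point energy of the harmonic vibrations is added to the electronic energy. For the cyclopropyl member the barrier in electronic energy is 4.2 kcal/mol, for the methyl member it is 5.0 kcal/mol, a gap of 0.8 kcal/mol: too close to call. In the zero-point-corrected energy one finds a barrier of 4.7 kcal/mol for the cyclopropyl member and of 5.8 kcal/mol for the methyl member; the gap is 1.1 kcal/mol, and the lower barrier is the cyclopropyl member's. From electronic energy to the zero-point-corrected energy the cyclopropyl member's barrier moves by +0.5 kcal/mol and the methyl member's by +0.8 kcal/mol; with its sign, as the methyl member's barrier less the cyclopropyl member's, the gap reads +0.8 kcal/mol and then +1.1 kcal/mol: a move of 0.3 kcal/mol. For the 83 pairs counted in this class, which 97 reactions make up, the sizes of the moves have these medians: 0.8 kcal/mol for a barrier, 0.1 kcal/mol for a gap; for eight of ten gaps the move is 0.2 kcal/mol or less; the order that is called in electronic energy, in 36 pairs, stands in the zero-point-corrected energy in 36, is turned round in none and is too close to call in none; this pair is among those counted. Where a further pair of the class comes in, the gap in electronic energy carries over to the zero-point-corrected energy as it is, within 0.2 kcal/mol in eight cases of ten; against a gap's 0.1 kcal/mol, a barrier's own median move is 0.8 kcal/mol: twice as much or more; these numbers leave aside how near the harmonic treatment comes to the truth. The gap of this pair moves by 0.3 kcal/mol, which lies beyond the 0.2 kcal/mol that covers eight cases of ten; the order of the two is too close to call in electronic energy and called in the zero-point-corrected energy, with the cyclopropyl member the lower.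

How often such an estimate holds was counted on some computed cases of the class; for further cases it may hold less often.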